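What has to change in `N#C[C@@H:6]1[NH:2]C=N[CH2:5]1` before it can become `[N-]=C=[C:6]=[NH+:2]/C=N\[CH3:5]`? Read off the labels, C5-H6 forms, C6-H6 breaks and C6-C5 breaks. The hydrogen H6 leaves the carbon C6 that bears the cyano group and ends on the neighbouring methylene carbon C5, which thereby becomes a methyl group. The link between these two carbons is a ring bond of the five-membered ring, so the ring opens and an open chain is left. In that chain C6-N2 and the bond from C6 to the cyano carbon rise to double bonds, the cyano triple bond drops to a double bond, N2 is drawn with a positive formal charge and the terminal nitrogen of the former cyano group with a negative one.

What does the saddle point look like? Three of the four named atoms form a ring there, namely C5, C6 and H6, and the bond to N2 lies outside that ring. The saddle point and the minima on both sides of it were optimised at B3LYP-D3(BJ)/def2-SVP in the gas phase; every other level enters as a single point on those structures.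

A sceptic now has several things to ask. How high is the barrier of this step? How does the number depend on the level that is named with it? What part does the dispersion term play in it? Before any energy can be read, its convention has to be known: unless something else is named, an energy here is an electronic energy at B3LYP-D3(BJ)/def2-SVP in the gas phase, and a barrier is counted from the minimum at the reactant end of the path.

Take the dispersion term to begin with, since leaving it out is the smallest change in the name of the level. Here at B3LYP-D3(BJ)/def2-SVP, in electronic energy, the D3(BJ) dispersion term moves the barrier, counted from the minimum at the reactant end of the path, by 0.6 kcal/mol, which counts as about the same.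

Next comes the level that differs from the geometry's own in both parts of its name. What does that change do to the barrier? In the calculation, going from B3LYP-D3(BJ)/def2-SVP to ωB97M-V/def2-TZVP//B3LYP-D3(BJ)/def2-SVP, in electronic energy in the gas phase, raises the barrier, counted from the minimum at the reactant end of the path, by 6.1 kcal/mol.

With the shifts known, the barriers themselves can be set side by side: with the saddle point and the minima on both sides kept as optimised at B3LYP-D3(BJ)/def2-SVP, the barrier in electronic energy above the minimum at the reactant end of the path in the gas phase comes to 71.6 kcal/mol at B3LYP-D3(BJ)/def2-SVP, 72.2 kcal/mol at B3LYP/def2-SVP and 77.7 kcal/mol at ωB97M-V/def2-TZVP.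

What remains open is how the two ends of the path stand to each other. The optimised minima have a reaction energy in electronic energy between the minima at the two ends of the path at B3LYP-D3(BJ)/def2-SVP in the gas phase that comes to 51.4 kcal/mol. Leaving out the dispersion term yields a reaction energy in electronic energy between the minima at the two ends of the path at B3LYP/def2-SVP//B3LYP-D3(BJ)/def2-SVP in the gas phase that comes to 51.5 kcal/mol. The remaining level returns a reaction energy in electronic energy between the minima at the two ends of the path at ωB97M-V/def2-TZVP//B3LYP-D3(BJ)/def2-SVP in the gas phase that comes to 55.5 kcal/mol.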